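Student: Where along the path does the transition state lie when `C1C[C@H]2O[C@@H]12` goes over into `[CH-]=[O+]C1CC1`, and how high is it?

Let us begin with what the drawing of the reactant shows. The labelled form is `C1[CH2:2][C@H:8]2[O:9][C@@H:3]12`. C8 and C3 are bonded to each other and both are bonded to O9, which makes a three-membered ring containing oxygen. The same two carbons also belong to a four-membered carbon ring, in which C2 is a methylene group joined to C8, and an unlabelled methylene group is joined to C3 and to C2. The two rings share the pair C8 and C3. In the product, `C1[CH2:2][CH:3]1[O+:9]=[CH-:8]`, C3 sits in a three-membered carbon ring with C2 and the unlabelled methylene group, and it still carries O9. C8 now has O9 as its only heavy neighbour. The list of changes reads like this: C2-C3 forms, C2-C8 breaks, C8-C3 breaks.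

What would one guess from these drawings alone? A forecaster who saw only the structures reasoned that two bonds are given up for one new bond. It reasoned further that the product is a carbene centre helped only by the lone pair of the oxygen beside it. From this the forecaster concluded that the step should cost much energy and that the transition state should be late. The forecaster thought that the opening of two small rings would give some help, but expected the cost of making the carbene to decide the barrier. The forecaster pictured the carbon-carbon bond of the oxygen ring as the weakest and expected it to stretch at the start. Only then, the forecaster argued, would C2 move over from C8 to C3. It reasoned that C2 would have to be released from C8 before it could close onto C3, so C2-C8 should change before C2-C3. The path should therefore run in two stages, an opening and a migration, over a single saddle point.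

Now to the path itself. Two conventions are needed: energies are given in electronic energy at B3LYP-D3(BJ)/def2-SVP in the gas phase, unless something else is named, and a barrier is counted from the minimum at the reactant end of the path, and the bond orders are of Wiberg's kind, in the IAO basis.

The place to look at is the top of the path, with the three carbon-carbon distances around C2, C3 and C8 side by side: at 64% of the stretch of the path in which the bonds change the electronic energy at B3LYP-D3(BJ)/def2-SVP in the gas phase is 80.7 kcal/mol above the minimum at the reactant end of the path, with C2-C3 at 1.70 Å (bond order 0.61), C2-C8 at 2.19 Å (0.31), C8-C3 at 1.86 Å (0.39). Read as the height of the step, this is an 80.7 kcal/mol barrier in electronic energy above the minimum at the reactant end of the path at B3LYP-D3(BJ)/def2-SVP in the gas phase. A single-point energy on the same geometries yields a 78.5 kcal/mol barrier in electronic energy above the minimum at the reactant end of the path at ωB97M-V/def2-TZVP//B3LYP-D3(BJ)/def2-SVP in the gas phase. On the height, the blind forecast of 52.0 kcal/mol for the barrier in electronic energy above the minimum at the reactant end of the path at B3LYP-D3(BJ)/def2-SVP in the gas phase lies 28.7 kcal/mol under the calculated value.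

Your question about position has its answer here too. The blind forecast that the transition state would be late holds: judged by how far the bond changes have come, the transition state is late.

Next, look at the product end of the stretch, where the three-membered carbon ring and the lone C8 on O9 are to be found: at 99% of the stretch of the path in which the bonds change the electronic energy at B3LYP-D3(BJ)/def2-SVP in the gas phase is 72.9 kcal/mol above the minimum at the reactant end of the path, with C2-C3 at 1.55 Å (bond order 0.92), C2-C8 at 2.52 Å (0.05), C8-C3 at 2.09 Å (0.11).

There remains the way the three changes are spread over the path. As to its shape, the blind forecast that the path would run in two stages does not hold: along the path the bonds change in one stage. Concerning the sequence of the two bonds at C2: the forecast that C2-C8 would change before C2-C3 along the path has the bond orders at the transition state leaning in its favour: they put C2-C8 slightly ahead, though it does not lead by enough on every measure for a firm call.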